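`C=CC[N+:4](=[CH2:1])[O-:5].C[C:8]#[CH:2]`

The question is what the exchange of a methyl group for a 2-pyridyl group on C8 does to the barrier and the transition state of the cycloaddition `C=CC[N+:4](=[CH2:1])[O-:5].C[C:8]#[CH:2]>>C=CC[N:4]1[CH2:1][CH:2]=[C:8](C)[O:5]1`.

The nitrone `C=CC[N+:4](=[CH2:1])[O-:5]` carries an allyl group on N4, and N4 stands next to both reacting ends of the dipole, C1 and O5. The allyl group is the same in both members. The alkyne partner has a hydrogen on C2 and the varied group on C8: methyl in `C[C:8]#[CH:2]` for the methyl member, 2-pyridyl in `c1ccc([C:8]#[CH:2])nc1` for the 2-pyridyl member. Two bonds form, C1-C2 and O5-C8, and they close a five-membered ring, as in `C=CC[N:4]1[CH2:1][CH:2]=[C:8](c2ccccn2)[O:5]1`. C2 and C8 are joined by a triple bond in the alkyne and by a double bond in the ring, and C1 and N4 by a double bond in the nitrone and by a single bond in the ring. As drawn, N4 carries a formal positive charge and O5 a formal negative one, and the product has neither. The varied group sits directly on a reacting atom, C8, and it stays outside the ring.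

The forecaster reasoned that a 2-pyridyl ring conjugated with C8 would lower the empty orbital of the alkyne and strengthen its interaction with the filled orbital of the nitrone. It reasoned that the same ring would delocalize charge or unpaired character on C8. The forecaster thought that a methyl group would do none of this. The forecaster expected the 2-pyridyl member to have the lower barrier, and it guessed a size for that gap.

Unless something else is named, an energy here is an electronic energy at ωB97M-V/def2-TZVP on geometries from B3LYP-D3(BJ)/def2-SVP in the gas phase, and a barrier is counted from the separated molecules. The blind forecast that the 2-pyridyl member would have the lower barrier holds: the barrier in electronic energy above the separated molecules at ωB97M-V/def2-TZVP//B3LYP-D3(BJ)/def2-SVP in the gas phase for the methyl member, 12.3 kcal/mol, is higher than that for the 2-pyridyl member, 10.8 kcal/mol. The size of the gap: the blind forecast of 2.5 kcal/mol for the gap by which the 2-pyridyl member would lie below the other, both barriers taken in electronic energy above the separated molecules at ωB97M-V/def2-TZVP//B3LYP-D3(BJ)/def2-SVP in the gas phase, came out 1.0 kcal/mol too large, which counts as a hit. Between the two members, the barrier in electronic energy above the separated molecules at ωB97M-V/def2-TZVP//B3LYP-D3(BJ)/def2-SVP in the gas phase of the 2-pyridyl member lies 1.5 kcal/mol below that of the methyl member.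

What differs at the transition state? By bond order is meant the Wiberg bond order in the IAO basis, by charge the IAO charge, at B3LYP-D3(BJ)/def2-SVP. The bond that ends on the varied carbon is the one to ask about now. At the substituted carbon, O5-C8 at the transition state of the 2-pyridyl member, 2.33 Å, is longer than that bond at the transition state of the methyl member, 2.19 Å. At the other end of the alkyne, C1-C2 at the transition state of the methyl member, 2.18 Å, is longer than that bond at the transition state of the 2-pyridyl member, 2.08 Å. At the transition state of the 2-pyridyl member, C1-C2 is further along than O5-C8, and the transition state is early in both members.

What charges do the reacting atoms carry? On the alkyne carbons, the charge on C8 at the transition state of the methyl member, 0.03 e, is more positive than that at the transition state of the 2-pyridyl member, 0.00 e, and the charge on C2 at the transition state of the 2-pyridyl member, -0.22 e, is more positive than that at the transition state of the methyl member, -0.29 e. On the two reacting atoms of the nitrone, the charge on O5 at the transition state of the 2-pyridyl member, -0.43 e, is more positive than that at the transition state of the methyl member, -0.46 e, and the charge on C1 at the transition state of the methyl member, -0.19 e, and that at the transition state of the 2-pyridyl member, -0.19 e, are about the same.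

Where does the step end? At the ring, the reaction energy in electronic energy between the separate, relaxed molecules of the two sides at ωB97M-V/def2-TZVP//B3LYP-D3(BJ)/def2-SVP in the gas phase for the 2-pyridyl member, -55.0 kcal/mol, is lower than that for the methyl member, -52.6 kcal/mol. The barrier in electronic energy above the separated molecules at B3LYP-D3(BJ)/def2-SVP in the gas phase for the 2-pyridyl member, 3.6 kcal/mol, is lower than that for the methyl member, 7.7 kcal/mol.

And how does the C1-C2 distance at the transition state go with the barrier?

In this pair the lower barrier in electronic energy above the separated molecules at ωB97M-V/def2-TZVP//B3LYP-D3(BJ)/def2-SVP in the gas phase goes with the shorter C1-C2 distance at the transition state.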